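`CO[C:5]1=[CH:9][CH:7]=[CH:1]C1.N#C[C:4]#[CH:8]>>CO[C@@:5]12C[C@@H:1]([CH:7]=[CH:9]1)[C:4](C#N)=[CH:8]2`

`C[C:5]1=[CH:9][CH:7]=[CH:1]C1.N#C[C:4]#[CH:8]>>C[C@:5]12C[C@H:1]([CH:7]=[CH:9]1)[C:4](C#N)=[CH:8]2`

The pair shown is made of two reactions of a single class: each time, from left to right as drawn, a Diels-Alder reaction with an alkyne as the dienophile.

The methoxy member and the methyl member share the left-hand partner cyanoacetylene, whose C4 carries the cyano group and whose C8 carries hydrogen. They also share the carbon frame of the other left-hand molecule: a five-membered ring with double bonds C5-C9 and C7-C1, closed by a methylene carbon that links C1 to C5. The right-hand side of each reaction holds one bicyclic molecule, in which that methylene carbon bridges C5 and C1 and a six-membered ring runs through C5, C9, C7, C1, C4 and C8. Two bonds form in both members, C5-C8 and C1-C4, and no bond breaks. C5-C9 and C7-C1 each drop to a single bond, C9-C7 rises to a double bond, and the triple bond C8-C4 drops to a double bond. The one group changed is the group on C5: a methoxy group, bound through oxygen, in the methoxy member, and a methyl group, bound through carbon, in the methyl member. On the left-hand side this group sits on C5, a carbon of the double bond C5-C9. On the right-hand side it sits on the same atom, now a bridgehead bonded to C8, so it stands directly on an atom whose bonds change.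

The reaction energies compared come from the single level B3LYP-D3(BJ)/def2-SVP, for the gas phase; two reaction energies within 1.0 kcal/mol of each other are too close to call; otherwise the more negative one is named as the lower; a reaction energy is, for both members, the difference between the separate, relaxed molecules of the two sides, left-hand side subtracted from right-hand side; neither kind of energy has structures of its own: structures and harmonic frequencies are those of B3LYP-D3(BJ)/def2-SVP; the conditions behind a free energy are an ideal gas at 1 atm for each molecule, and 298.15 K; where two molecules become one, the free motion of two is traded for vibration in one, and the entropy so lost puts the reaction energy in free energy above the electronic one.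

The reaction energies in electronic energy are -33.7 kcal/mol (the methoxy member) and -37.5 kcal/mol (the methyl member); the two differ by 3.8 kcal/mol, with the methyl member the lower.

Taken in free energy, the reaction energy is -17.8 kcal/mol in the methoxy member's case and -20.7 kcal/mol in the methyl member's: a difference of 2.9 kcal/mol, and the methyl member lies lower.

The difference, the methyl member's reaction energy less the methoxy member's, is itself a reaction energy: that of a formal exchange, the methyl member's reaction run forwards and the methoxy member's run backwards.

The shifts from electronic energy to free energy are +15.9 kcal/mol (the methoxy member) and +16.8 kcal/mol (the methyl member); the difference reads -3.8 kcal/mol in electronic energy and -2.9 kcal/mol in free energy and so changes by 0.9 kcal/mol.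

For this class the count runs over 112 pairs, which draw on 157 reactions: 0.4 kcal/mol is the median size of a difference's change, 16.8 kcal/mol that of a reaction energy's shift; in eight pairs out of ten the change is 0.7 kcal/mol or less; for the 92 pairs that can be ranked in electronic energy, the ranking in free energy is the same in 90, reversed in none and too close to call in 2; this pair is one of the pairs counted for the class.

If a pair is a new one of this class, the difference in electronic energy is kept as the estimate in free energy, with 0.7 kcal/mol either way covering eight cases out of ten; the lower member stays the lower in 90 of 92 pairs that can be ranked; single reaction energies are shifted at least twice as much, 16.8 kcal/mol against 0.4 kcal/mol in the median; whether the harmonic treatment is right in itself, these counts do not say.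

In this pair the difference changes by 0.9 kcal/mol, outside the rule's 0.7 kcal/mol; in electronic energy as in free energy, the lower reaction energy belongs to the methyl member.

How often such an estimate holds was counted on some computed cases of the class; for further cases it may hold less often.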